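The step `C([CH:3]=[CH2:1])N1c2c(ccc(OC)[c:8]2)[C@]2(NC(NC2=O)=O)N(C)C1=O>>[CH2:1]1[CH:3]CN2c3[c:8]1c(ccc3[C@@]1(N(C)C2=O)NC(=O)NC1=O)OC` calls for one new bond, C1-C8, and breaks none. The change drawn is a closure of a six-membered ring by an aryl radical at an allyl group. C8 is the radical carbon of the benzene ring, and its two ring neighbours are the carbon that bears the methoxy group and the carbon that bears a nitrogen. That nitrogen also carries a carbonyl group and the allyl group. The allyl group is attached through its methylene carbon, which is bonded to C3, and C3 is double-bonded to the terminal carbon C1. In the product, C1 is a methylene group bonded to C8, C1-C3 becomes single, and C3 carries the unpaired electron. The new ring runs through C8, its nitrogen-bearing neighbour, the nitrogen, the methylene carbon, C3 and C1. How close do C1 and C8 stand at the saddle point, and how far has C1-C3 stretched there? The computed saddle point shows C1-C8 of length 2.36 Å at the transition state, to be set beside C1-C8 at 1.51 Å at the path's end. The double bond of the allyl group appears as C1-C3 at 1.32 Å in the path's first minimum, C1-C3 at 1.34 Å at the saddle and C1-C3 at 1.48 Å at the path's end. How high is the climb, and where does the step finish? For the energetics, barriers start from the minimum on the reactant side, as gas-phase electronic energy. The source of both geometries and energies is a neural network potential named OrbMol v2. The reactant faces a barrier of 3.6 kcal/mol. The balance of the step is a reaction energy that comes to -41.2 kcal/mol between the minima at either end. One initial conformer lies behind the barrier. The potential aims to copy ωB97M-V in def2-TZVPD.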